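`[CH:3]#[N+:9][CH2-:1].COC(=O)O[C:5]1=[CH:2]CCCC1>>COC(=O)O[C@:5]12CCCC[C@H:2]1[CH:3]=[N:9][CH2:1]2`

`[CH:3]#[N+:9][CH2-:1].FC(F)(F)[C:5]1=[CH:2]CCCC1>>FC(F)(F)[C@@:5]12CCCC[C@@H:2]1[CH:3]=[N:9][CH2:1]2`

The two reactions drawn here belong to one class: read from left to right, each is a 1,3-dipolar cycloaddition of a nitrile ylide to an alkene.

Same in the methoxycarbonyloxy member and the trifluoromethyl member: the nitrile ylide, a three-atom chain. C3 is a terminal carbon bearing one hydrogen, triple-bonded to the positively charged N9, and N9 is singly bonded to C1, a methylene end with the formal negative charge. The alkene in each is a cyclohexene with its double bond between C2 and C5; C2 carries one hydrogen, C5 carries the substituent. Two bonds form, C3-C2 and C1-C5, in the same step, and C2-C5 drops to a single bond. No bond is drawn as breaking outright. The carbon-nitrogen triple bond of the ylide ends up drawn as a double bond, and the formal charges are gone. The one change is the group on C5: methoxycarbonyloxy, joined through oxygen, in the methoxycarbonyloxy member, and trifluoromethyl, joined through its carbon, in the trifluoromethyl member. That group stands directly on an atom that gains a bond. Each product is a bicycle: a five-membered ring with one nitrogen and one carbon-nitrogen double bond, fused to the six-membered carbocycle.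

Which barrier is the lower is said only for gaps over 1.0 kcal/mol; each structure is the one optimised in the gas phase, with the solvent model added by a single-point calculation; electronic energy and the level B3LYP-D3(BJ)/def2-SVP apply to every barrier here; either member's barrier starts from the separated molecules.

The methoxycarbonyloxy member comes to a barrier of 9.9 kcal/mol in the gas phase, the trifluoromethyl member to one of 5.5 kcal/mol: the two lie 4.4 kcal/mol apart, and the trifluoromethyl member has the lower barrier.

In a conductor-like polarizable continuum model of toluene the calculation gives 11.0 kcal/mol for the methoxycarbonyloxy member and 6.5 kcal/mol for the trifluoromethyl member: the trifluoromethyl member has the lower barrier, by 4.5 kcal/mol.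

Going from the gas phase to the conductor-like model of toluene, the barrier of the methoxycarbonyloxy member moves by +1.1 kcal/mol, that of the trifluoromethyl member by +1.0 kcal/mol; taken as the trifluoromethyl member's barrier less the methoxycarbonyloxy member's, the gap is -4.4 kcal/mol in the gas phase and -4.5 kcal/mol in the conductor-like model of toluene, a move of 0.1 kcal/mol.

For the 128 pairs counted in this class, which 130 reactions make up, the median size of a barrier's move is 1.1 kcal/mol, that of a gap's move 0.3 kcal/mol; 0.5 kcal/mol or less is the move of eight gaps in ten; 94 of the pairs have a gap that is called in the gas phase: in the conductor-like model of toluene the order is kept in 92 of these, turned round in none and too close to call in 2; this pair is one of those counted.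

For a further pair of this class, the estimate of the gap in the conductor-like model of toluene is the gap in the gas phase, to within 0.5 kcal/mol in eight cases of ten; the barriers themselves move at least twice as far: 1.1 kcal/mol in the median against 0.3 kcal/mol; what is counted is what the change of medium does to a pair's gap, not the error of the continuum model.

For this pair the gap's move is 0.1 kcal/mol: within the 0.5 kcal/mol that covers eight cases of ten; and the order stands: the lower barrier is the trifluoromethyl member's in the gas phase and in the conductor-like model of toluene.

How often such an estimate holds was counted on some computed cases of the class; for further cases it may hold less often.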